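`Cl[C:2]([CH:1]=[CH2:9])=[CH2:3].c1csc([CH:6]=[O:4])c1`

Two bonds have to be made here: C9-C6 forms and C3-O4 forms. No bond breaks outright. The remaining changes are shifts of bond order. C9-C1 drops to a single bond, C2-C3 drops to a single bond, C6-O4 drops to a single bond, and C1-C2 rises to a double bond.

The diene is `Cl[C:2]([CH:1]=[CH2:9])=[CH2:3]`, with the chlorine on C2 and the two methylene ends at C9 and C3. Its partner is the thiophene aldehyde `c1csc([CH:6]=[O:4])c1`, which reacts through the formyl carbon C6 and its oxygen O4. The carbon end C9 joins the carbonyl carbon, and the methylene C3 next to the chlorine-bearing carbon joins the oxygen. The product `Cl[C:2]1=[CH:1][CH2:9][C@H:6](c2cccs2)[O:4][CH2:3]1` is a six-membered ring holding one oxygen, with the thienyl group on C6 and the chlorine still on C2. The thiophene ring itself is left as it was.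

At the saddle point the reacting atoms form a ring of six atoms, and the arrangement is exo. That saddle point and the minima on both sides of it were optimised at B3LYP-D3(BJ)/def2-SVP in the gas phase. Every other level named below is a single point on those same structures.

As someone who wants to use such a number, I have two plain questions. How does the barrier of this step differ when another level is applied to the same structures? And what are the barriers themselves?

A word on bookkeeping comes before any energy: unless something else is named, an energy here is an electronic energy at B3LYP-D3(BJ)/def2-SVP in the gas phase, and a barrier is counted from the separated molecules.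

The shifts come next, one level at a time, always starting from the level of the geometry. With the same functional name and the other basis set, going from B3LYP-D3(BJ)/def2-SVP to B3LYP-D3(BJ)/def2-TZVP//B3LYP-D3(BJ)/def2-SVP, in electronic energy in the gas phase, raises the barrier, counted from the separated molecules, by 3.5 kcal/mol. For the second functional name with the starting basis set, going from B3LYP-D3(BJ)/def2-SVP to PBE0-D3(BJ)/def2-SVP//B3LYP-D3(BJ)/def2-SVP, in electronic energy in the gas phase, lowers the barrier, counted from the separated molecules, by 2.1 kcal/mol. With that name and the other basis set, going from B3LYP-D3(BJ)/def2-SVP to PBE0-D3(BJ)/def2-TZVP//B3LYP-D3(BJ)/def2-SVP, in electronic energy in the gas phase, moves the barrier, counted from the separated molecules, by 0.3 kcal/mol, which counts as about the same. For the last level of the set, going from B3LYP-D3(BJ)/def2-SVP to ωB97X-D/def2-SVP//B3LYP-D3(BJ)/def2-SVP, in electronic energy in the gas phase, raises the barrier, counted from the separated molecules, by 3.7 kcal/mol.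

Now the barriers themselves, in the same order of levels. For this one saddle point, on the geometries optimised at B3LYP-D3(BJ)/def2-SVP, the saddle point's and those of the minima on both sides, the barrier in electronic energy above the separated molecules in the gas phase comes to 24.6 kcal/mol at B3LYP-D3(BJ)/def2-SVP, 28.2 kcal/mol at B3LYP-D3(BJ)/def2-TZVP, 22.5 kcal/mol at PBE0-D3(BJ)/def2-SVP, 24.9 kcal/mol at PBE0-D3(BJ)/def2-TZVP and 28.3 kcal/mol at ωB97X-D/def2-SVP.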